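`C/[C:7]([N:8]=[CH2:5])=[CH:9]\O.[CH4:2]`

The forecaster thought at once of methane adding one of its carbon-hydrogen bonds across the four-atom chain from C5 to C9. I retell that reasoning before I touch a number. The forecaster pictured a cyclic transfer in which the carbon goes to one end of the chain and the hydrogen to the other. The forecaster reasoned that an unactivated hydrocarbon, without lone pairs or pi electrons to help, would be a slow reagent. It reasoned that the carbon-hydrogen bond should have to be largely broken before the new bonds are well made, so the barrier was expected to stay very high. The new carbon-carbon contact was expected to be still long at the saddle point. The new bond from hydrogen to the enol carbon was expected to be roughly midway in its making. The forecaster judged that a favourable overall change and strongly stretched bonds would balance out, so it guessed a central transition state.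

Now I read the drawing for myself. The reaction is `C/[C:7]([N:8]=[CH2:5])=[CH:9]\O.[CH4:2]>>C/[C:7](=[N:8]/[CH2:5][CH3:2])[CH2:9]O`. To fix the names, partner A is `[CH4:2]`, which bears C2 and H2, and partner B is `[CH2:5]=[N:8]/[C:7](C)=[CH:9]/O`, which bears C5, C7, N8 and C9. C5-C2 forms. C9-H2 forms. C2-H2 breaks. In the drawing C5-N8 drops to a single bond, C7-N8 rises to a double bond, and C9-C7 drops to a single bond. The reacting atoms C2, H2, C9, C7, N8 and C5 form a ring of six atoms at the transition state. I commit to that ring and move on.

How high is the climb? One convention comes in here: energies are given in electronic energy at M06-2X/def2-TZVP//B3LYP-D3(BJ)/def2-SVP in the gas phase, unless something else is named, and a barrier is counted from the separated molecules. For this addition the calculation gives a barrier of 57.7 kcal/mol in electronic energy above the separated molecules at M06-2X/def2-TZVP//B3LYP-D3(BJ)/def2-SVP in the gas phase. Set against that number, the blind forecast of 70.0 kcal/mol for the barrier in electronic energy above the separated molecules at M06-2X/def2-TZVP//B3LYP-D3(BJ)/def2-SVP in the gas phase lies 12.3 kcal/mol over the calculated value.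

Next I ask about the geometry of the ring. I take the hydrogen's new bond. The optimised saddle point has C9-H2 measuring 1.36 Å at the transition state. The forecast of 1.50 Å for C9-H2 is 0.14 Å longer than the calculated value and counts as a hit. I go on to the carbon-carbon contact. The same structure shows C5-C2 measuring 2.26 Å. For this contact, the forecast of 2.20 Å for C5-C2 is 0.06 Å shorter than the calculated value and counts as a hit. The methane bond that is given up completes the set, with C2-H2 measuring 1.44 Å.

How far have the bonds come? I need a definition for that: by bond order is meant the Wiberg bond order in the IAO basis, by charge the IAO charge, at B3LYP-D3(BJ)/def2-SVP. I go bond by bond. On the hydrogen's new bond, C9-H2 stands at 51% of its change in bond order at the transition state. On the carbon-carbon bond, C5-C2 stands at 40% of its change in bond order. On the methane bond, C2-H2 stands at 56% of its change in bond order. Across the set, the three forming and breaking bonds have made 49% of their change in bond order on average. That leaves the place of the saddle point on the path, where the blind forecast that the transition state would be central holds: the transition state is central.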